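Study notes on this step, starting at the reactant end of the path, where the two molecules are still separate: `CC(=O)C#[N+][S-]` and `CCCC#N`. The whole change as drawn is `CC(=O)[C:2]#[N+:8][S-:6].CCC[C:9]#[N:7]>>CCC[c:9]1[s:6][n:8][c:2](C(C)=O)[n:7]1`.

In the left molecule, C2 carries the acetyl group and is drawn with a triple bond to N8; N8 holds the formal plus charge and S6, bonded to N8, holds the formal minus charge. In the right molecule, C9 carries the propyl group and is drawn with a triple bond to N7. As drawn, from left to right, this step is a 1,3-dipolar cycloaddition of a nitrile sulfide to a nitrile.

Two bonds form: C2-N7 and S6-C9. C2 and S6 are the two ends of the chain C2, N8, S6 in the left molecule; C9 and N7 are the two atoms of the triple bond in the right molecule, so each of those two atoms takes one new bond. Read the ring off the product, atom by atom: S6, N8, C2, N7, C9, and back to S6. N8 keeps its bond to S6 on both sides of the arrow. The product has a five-membered ring: one sulfur, two nitrogens, two carbons. The acetyl group stays on C2 and the propyl group stays on C9. C2-N8 and N7-C9 are drawn as triple bonds on the left side of the arrow and as ring bonds on the right.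

Two conventions for these notes, ahead of any numbers. What follows is electronic energy at B3LYP-D3(BJ)/def2-SVP in the gas phase wherever nothing else is named, with each barrier counted from the complex of the two partners. Also, by bond order is meant the Wiberg bond order in the IAO basis, by charge the IAO charge.

The atoms to watch along the path are C2 and N7, S6 and C9: at 3% of the stretch of the path in which the bonds change the electronic energy at B3LYP-D3(BJ)/def2-SVP in the gas phase is 7.4 kcal/mol above the complex of the two partners, with C2-N7 at 2.39 Å (bond order 0.08), S6-C9 at 2.97 Å (0.07).

Where does the transition state lie? The transition state lies at 31% of the stretch of the path in which the bonds change. How far have the bond changes come there? Judged by how far the bond changes have come at the transition state, 22% on average (under 40% early, over 60% late), the transition state is early; the per cent of the stretch says where it lies on the way, which is another measure. How high is that transition state? The calculation gives a barrier of 11.7 kcal/mol in electronic energy above the complex of the two partners at B3LYP-D3(BJ)/def2-SVP in the gas phase, and beside it stands a barrier of 14.4 kcal/mol in electronic energy above the complex of the two partners at ωB97M-V/def2-TZVP//B3LYP-D3(BJ)/def2-SVP in the gas phase. The path has a single stage.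

The same four atoms, C2, N7, S6 and C9, once more: at 49% of the stretch of the path in which the bonds change the electronic energy at B3LYP-D3(BJ)/def2-SVP in the gas phase is 5.6 kcal/mol above the complex of the two partners, with C2-N7 at 1.74 Å (bond order 0.68), S6-C9 at 2.51 Å (0.45).

At 49% of that stretch the path is not yet at its end: the energy there lies 47.5 kcal/mol above the minimum at the product end of the path. The step as a whole has a reaction energy of -41.9 kcal/mol in electronic energy between the minima at the two ends of the path at B3LYP-D3(BJ)/def2-SVP in the gas phase.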